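`CC(C)/[CH:9]=[S+:7]/[O-:3].CC(C)(C)[C:6]#[CH:1]`

In both reactions the partner `CC(C)/[CH:9]=[S+:7]/[O-:3]` is the same, and the same two of its atoms react: C9, which carries the isopropyl group and is doubly bonded to S7, and O3, which sits on S7. In both reactions the other partner brings a triple bond between C6 and C1, with a hydrogen on C1. In both, C9-C6 and O3-C1 form, C6-C1 drops to a double bond and C9-S7 drops to a single bond. The product in each case has a five-membered ring of C9, S7, O3, C1 and C6.

One thing differs, the group on C6: `[CH:1]#[C:6]C(C)(C)C` has a tert-butyl group there, and `[CH:1]#[C:6]c1ccc(Br)cc1` has a 4-bromophenyl group. C6 gains a bond in this step, so the change stands directly on a reacting atom. What has to be known? What does the swap do to the barrier, and what happens at each new bond?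

Any comparison needs a stated basis: what follows is electronic energy at ωB97M-V/def2-TZVP on geometries from B3LYP-D3(BJ)/def2-SVP in the gas phase wherever nothing else is named, with each barrier counted from the separated molecules. For the barrier itself, from the tert-butyl member to the 4-bromophenyl member the barrier in electronic energy above the separated molecules at ωB97M-V/def2-TZVP//B3LYP-D3(BJ)/def2-SVP in the gas phase goes down by 4.8 kcal/mol, from 25.9 kcal/mol to 21.1 kcal/mol.

What, then, do the two transition states look like? The bond orders are of Wiberg's kind, in the IAO basis and the charges are IAO charges, at B3LYP-D3(BJ)/def2-SVP. As for the position on the path, the transition state is early in both members. The group stands on C6. The next bond to ask about is C9-C6, and then O3-C1 at the other end of the ring. How far has each come? Within one member, O3-C1 and C9-C6 are about equally far along at the transition state of the tert-butyl member. Across the pair, the two members are about the same in the share of its change in bond order that C9-C6 has made, the share of its change in bond order that O3-C1 has made, the charge on O3 and the charge on C6, all at the transition state.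

Where can a difference still be found? Take C1, the carbon that receives the oxygen: the charge on C1 at the transition state of the 4-bromophenyl member, -0.09 e, is more positive than that at the transition state of the tert-butyl member, -0.13 e. At C9, the tert-butyl member has a charge of -0.28 e on C9 at the transition state of the tert-butyl member, and the 4-bromophenyl member has a charge of -0.26 e on C9 at the transition state of the 4-bromophenyl member.

And where does each step end? The reaction energy in electronic energy between the separate, relaxed molecules of the two sides at ωB97M-V/def2-TZVP//B3LYP-D3(BJ)/def2-SVP in the gas phase for the 4-bromophenyl member, -52.5 kcal/mol, is lower than that for the tert-butyl member, -49.6 kcal/mol.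

What remains is a check on the level used for the geometries. The barrier in electronic energy above the separated molecules at B3LYP-D3(BJ)/def2-SVP in the gas phase for the 4-bromophenyl member, 9.6 kcal/mol, is lower than that for the tert-butyl member, 14.9 kcal/mol.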